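The step as drawn is `CC(=O)OCc1ccc[c:7]([N+:5]#[C-:4])c1>>CC(=O)OCc1ccc[c:7]([C:4]#[N:5])c1`. On the left, ring carbon C7 carries N5, which has a formal positive charge and a triple bond to C4, which has a formal negative charge. Meta to C7, a methylene carbon joins the ring and bears the acetate ester. On the right, C7 carries C4, C4 has a triple bond to N5, and neither atom has a formal charge. C7-N5 breaks and C7-C4 forms, and the ester group stays as it is.

The step drawn here, read from left to right, is a rearrangement of an isocyanide to a nitrile.

The saddle point and the minima on both sides were optimised at B3LYP-D3(BJ)/def2-SVP, and every other level here is a single point on those geometries. How high is the barrier at the geometry's own level, and what is the reaction energy? Unless something else is named, an energy here is an electronic energy at B3LYP-D3(BJ)/def2-SVP in the gas phase, and a barrier is counted from the reactant at its lowest located minimum. The calculation gives a barrier of 42.1 kcal/mol in electronic energy above the reactant at its lowest located minimum at B3LYP-D3(BJ)/def2-SVP in the gas phase. Across the step stands a -19.3 kcal/mol reaction energy in electronic energy between the separate, relaxed molecules of the two sides at B3LYP-D3(BJ)/def2-SVP in the gas phase.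

What do the two levels with another basis set give? The pair differs by the dispersion term. Take B3LYP/6-31G(d) to begin with. Its single points yield a barrier of 38.7 kcal/mol in electronic energy above the reactant at its lowest located minimum at B3LYP/6-31G(d)//B3LYP-D3(BJ)/def2-SVP in the gas phase. In electronic energy in the gas phase, the change from B3LYP-D3(BJ)/def2-SVP to B3LYP/6-31G(d)//B3LYP-D3(BJ)/def2-SVP lowers the barrier, counted from the reactant at its lowest located minimum, by 3.4 kcal/mol. For the two sides there is a -21.6 kcal/mol reaction energy in electronic energy between the separate, relaxed molecules of the two sides at B3LYP/6-31G(d)//B3LYP-D3(BJ)/def2-SVP in the gas phase.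

Now the partner of that level, B3LYP-D3(BJ)/6-31G(d). Here the saddle point stands at a barrier of 38.9 kcal/mol in electronic energy above the reactant at its lowest located minimum at B3LYP-D3(BJ)/6-31G(d)//B3LYP-D3(BJ)/def2-SVP in the gas phase. In electronic energy in the gas phase, the change from B3LYP-D3(BJ)/def2-SVP to B3LYP-D3(BJ)/6-31G(d)//B3LYP-D3(BJ)/def2-SVP lowers the barrier, counted from the reactant at its lowest located minimum, by 3.2 kcal/mol. The two sides are separated by a -21.4 kcal/mol reaction energy in electronic energy between the separate, relaxed molecules of the two sides at B3LYP-D3(BJ)/6-31G(d)//B3LYP-D3(BJ)/def2-SVP in the gas phase.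

What comes from changing the basis set alone, to B3LYP-D3(BJ)/def2-TZVP? The single points return a barrier of 39.3 kcal/mol in electronic energy above the reactant at its lowest located minimum at B3LYP-D3(BJ)/def2-TZVP//B3LYP-D3(BJ)/def2-SVP in the gas phase. In electronic energy in the gas phase, the change from B3LYP-D3(BJ)/def2-SVP to B3LYP-D3(BJ)/def2-TZVP//B3LYP-D3(BJ)/def2-SVP lowers the barrier, counted from the reactant at its lowest located minimum, by 2.8 kcal/mol. Over the step there is a -20.9 kcal/mol reaction energy in electronic energy between the separate, relaxed molecules of the two sides at B3LYP-D3(BJ)/def2-TZVP//B3LYP-D3(BJ)/def2-SVP in the gas phase.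

Two levels remain on that basis set, each with another functional. What does PBE0-D3(BJ)/def2-TZVP give? The answer is a barrier of 37.9 kcal/mol in electronic energy above the reactant at its lowest located minimum at PBE0-D3(BJ)/def2-TZVP//B3LYP-D3(BJ)/def2-SVP in the gas phase. In electronic energy in the gas phase, the change from B3LYP-D3(BJ)/def2-SVP to PBE0-D3(BJ)/def2-TZVP//B3LYP-D3(BJ)/def2-SVP lowers the barrier, counted from the reactant at its lowest located minimum, by 4.2 kcal/mol. For the two sides it comes to a -21.2 kcal/mol reaction energy in electronic energy between the separate, relaxed molecules of the two sides at PBE0-D3(BJ)/def2-TZVP//B3LYP-D3(BJ)/def2-SVP in the gas phase.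

And ωB97M-V/def2-TZVP? The saddle point now lies at a barrier of 37.1 kcal/mol in electronic energy above the reactant at its lowest located minimum at ωB97M-V/def2-TZVP//B3LYP-D3(BJ)/def2-SVP in the gas phase. In electronic energy in the gas phase, the change from B3LYP-D3(BJ)/def2-SVP to ωB97M-V/def2-TZVP//B3LYP-D3(BJ)/def2-SVP lowers the barrier, counted from the reactant at its lowest located minimum, by 5.0 kcal/mol. Across the step stands a -19.8 kcal/mol reaction energy in electronic energy between the separate, relaxed molecules of the two sides at ωB97M-V/def2-TZVP//B3LYP-D3(BJ)/def2-SVP in the gas phase.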